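The forecaster thought first of a shift of a carbon group from one atom to its neighbour. What the drawing shows: in `[H]/N=[C:4](O)\[N+:3](N)=[C-:1]\C` the carbon C4 carries an imino nitrogen and a hydroxyl group and is bonded to N3. N3 has a formal positive charge and an amino group. C1, next to N3, has a formal negative charge and a methyl group. In `[H]/N=[C:4](O)\[C:1](C)=[N:3]\N` the formal charges are gone, and C4 sits on C1. Two bonds change: C4-C1 forms and C4-N3 breaks. C4, N3 and C1 make a ring of three atoms at the transition state.

Now the reasoning toward the guesses. The forecaster reasoned that removing opposite formal charges on adjacent atoms should release a lot of energy. It reasoned that such a step should have a transition state close to the reactant in look, and that the breaking bond should be only slightly stretched there while the forming bond should still be long. The forecaster argued that C4 is trigonal and could use its pi system to bridge N3 and C1, and that this should make the three-membered arrangement cheaper. The forecaster pictured C1 attacking C4 while the bond from N3 to C4 would loosen. From all this the forecaster expected a barrier of middling height.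

Geometry next. The calculation starts from C4-N3 measuring 1.45 Å at the reactant end of the path. At the saddle point it gives C4-C1 at 1.76 Å and C4-N3 at 1.52 Å at the transition state. The new bond settles with C4-C1 measuring 1.49 Å at the product end of the path.

For how far each bond has changed I need a convention: bond orders are Wiberg bond orders in the IAO basis and charges are IAO charges, at B3LYP-D3(BJ)/def2-SVP. The calculation finds a C4-C1 bond order of 0.49 at the transition state and a C4-N3 bond order of 0.74. In terms of progress, C4-C1 has covered 47% of the way to its product bond order, and C4-N3 has covered 23% of the way to its product bond order. Averaged over both, the two forming and breaking bonds have made 35% of their change in bond order on average. The calculation also gives a synchronicity of 0.65 at the transition state, and the path has a single stage.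

Charges, for my own later reference. On the carbon with the methyl group the calculation gives a charge of -0.13 e on C1 at the reactant end of the path and a charge of -0.03 e on C1 at the transition state. On the migrating carbon it gives a charge of 0.43 e on C4 at the reactant end of the path and a charge of 0.44 e on C4 at the transition state.

Now the energies, and the convention comes with them: energies are given in electronic energy at ωB97M-V/def2-TZVP//B3LYP-D3(BJ)/def2-SVP in the gas phase, unless something else is named, and a barrier is counted from the minimum at the reactant end of the path. The calculation gives a 30.3 kcal/mol barrier in electronic energy above the minimum at the reactant end of the path at ωB97M-V/def2-TZVP//B3LYP-D3(BJ)/def2-SVP in the gas phase. For the whole step it gives a reaction energy of -44.8 kcal/mol in electronic energy between the minima at the two ends of the path at ωB97M-V/def2-TZVP//B3LYP-D3(BJ)/def2-SVP in the gas phase.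

Verdicts, item by item. On the look of the saddle point: the blind forecast that the transition state would be early holds: the transition state is early. On the breaking bond: the blind forecast of 1.55 Å for C4-N3 at the transition state came out 0.03 Å too long, which counts as a hit. On the forming bond: the forecast of 2.05 Å for C4-C1 came out 0.29 Å too long. On the height of the climb: the blind forecast of 18.0 kcal/mol for the barrier in electronic energy above the minimum at the reactant end of the path at ωB97M-V/def2-TZVP//B3LYP-D3(BJ)/def2-SVP in the gas phase came out 12.3 kcal/mol too low.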